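The bonds at stake in `Fc1cc(F)cc([C:7]2=[C:9](C(F)(F)F)[C@H:4]3CC[C@@H:8]2[C:3]3=[O:5])c1>>[O+:5]#[C-:3].Fc1cc(F)cc([C:7]2=[CH:8]CC[CH:4]=[C:9]2C(F)(F)F)c1` are C8-C3 and C4-C3, which break, and C8-C7, C9-C4, C7-C9 and C3-O5, which change their order; no new bond forms between separate atoms. In the reactant, C3 is a one-carbon bridge carrying O5 and joined to C4 and C8, while two methylene groups form the other bridge between those same atoms. C7 carries the aryl ring with its two fluorine atoms, and C9 carries the trifluoromethyl group. With both bonds to C3 gone, C8-C7 and C9-C4 rise to double bonds and C7-C9 drops to a single bond. C3-O5 rises to the triple bond of carbon monoxide, and a six-membered ring remains. As drawn, from left to right, this step is a cheletropic loss of carbon monoxide from a cyclic ketone to a diene.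

The saddle point and the minima on both sides were optimised at B3LYP-D3(BJ)/def2-SVP, and each of the other levels in this discussion is a single point on those structures. How high is the barrier on each of them, and how far does each single point stand from the geometry's own level? Here barriers are counted from the reactant at its lowest located minimum; unless something else is named they are given in electronic energy, in the gas phase, at B3LYP-D3(BJ)/def2-SVP. On that footing the step has a barrier in electronic energy above the reactant at its lowest located minimum at B3LYP-D3(BJ)/def2-SVP in the gas phase that comes to 35.9 kcal/mol. The first single point yields a barrier in electronic energy above the reactant at its lowest located minimum at PBE0-D3(BJ)/def2-TZVP//B3LYP-D3(BJ)/def2-SVP in the gas phase that comes to 40.3 kcal/mol. The second yields a barrier in electronic energy above the reactant at its lowest located minimum at ωB97M-V/def2-TZVP//B3LYP-D3(BJ)/def2-SVP in the gas phase that comes to 38.5 kcal/mol. The third yields a barrier in electronic energy above the reactant at its lowest located minimum at ωB97X-D/def2-SVP//B3LYP-D3(BJ)/def2-SVP in the gas phase that comes to 43.5 kcal/mol.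

Now the two sides of the step, with carbon monoxide and the diene set against the reactant. The optimised structures have a reaction energy of 12.2 kcal/mol in electronic energy between the separate, relaxed molecules of the two sides at B3LYP-D3(BJ)/def2-SVP in the gas phase. The first single point yields a reaction energy of 17.7 kcal/mol in electronic energy between the separate, relaxed molecules of the two sides at PBE0-D3(BJ)/def2-TZVP//B3LYP-D3(BJ)/def2-SVP in the gas phase. The second yields a reaction energy of 7.6 kcal/mol in electronic energy between the separate, relaxed molecules of the two sides at ωB97M-V/def2-TZVP//B3LYP-D3(BJ)/def2-SVP in the gas phase. The third yields a reaction energy of 15.7 kcal/mol in electronic energy between the separate, relaxed molecules of the two sides at ωB97X-D/def2-SVP//B3LYP-D3(BJ)/def2-SVP in the gas phase.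

That leaves the barrier shifts, taken in the same order. For the first single point, going from B3LYP-D3(BJ)/def2-SVP to PBE0-D3(BJ)/def2-TZVP//B3LYP-D3(BJ)/def2-SVP, in electronic energy in the gas phase, raises the barrier, counted from the reactant at its lowest located minimum, by 4.4 kcal/mol. For the second, going from B3LYP-D3(BJ)/def2-SVP to ωB97M-V/def2-TZVP//B3LYP-D3(BJ)/def2-SVP, in electronic energy in the gas phase, raises the barrier, counted from the reactant at its lowest located minimum, by 2.6 kcal/mol. For the third, going from B3LYP-D3(BJ)/def2-SVP to ωB97X-D/def2-SVP//B3LYP-D3(BJ)/def2-SVP, in electronic energy in the gas phase, raises the barrier, counted from the reactant at its lowest located minimum, by 7.5 kcal/mol.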